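`C[Si](C)(C)/[C:1](=[CH:5]/[O:7][C:2](C)=O)[C:3](C)=[O:8]>>C[Si](C)(C)/[C:1]([CH:5]=[O:7])=[C:3](\C)[O:8][C:2](C)=O`

`C[Si](C)(C)O/[C:1](=[CH:5]/[O:7][C:2](C)=O)[C:3](C)=[O:8]>>C[Si](C)(C)O/[C:1]([CH:5]=[O:7])=[C:3](\C)[O:8][C:2](C)=O`

The two reactions shown share their class: either one, taken from left to right as drawn, is a 1,5-shift of an acyl group between the two oxygens of an enol ester of a 1,3-dicarbonyl compound.

The single change between the two reactions is the group on C1: in the trimethylsilyl member, silicon is bonded directly to C1, and in the trimethylsiloxy member, an oxygen stands between C1 and silicon. On the left-hand side of each reaction stands an enol ester. C1 is double-bonded to C5, C5 bears O7, and O7 is bonded to the acetyl carbon C2; C1 also bears C3, the carbonyl carbon of a methyl ketone with O8 as its oxygen. On the right-hand side stands the isomer in which the acetyl group sits on O8: C5 is now an aldehyde carbon, with O7 as its oxygen, and C3 is an enol carbon bearing O8. The new bond is O8-C2, and O7-C2 is lost. C1-C3 rises to a double bond, as does C5-O7, while O8-C3 and C1-C5 each drop to a single bond. On both sides the varied group stands on C1, itself an atom whose bonds change. C5 separates C1 from O7, and C3 separates C1 from O8.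

One definition serves both members: right-hand side less left-hand side, taken between the reactant and the product, each at its lowest located minimum; which member has the lower, that is the more negative, reaction energy is said only for differences above 1.0 kcal/mol; the four numbers rest on the structures optimised at B3LYP-D3(BJ)/def2-SVP, on which the harmonic frequencies are computed at the same level; only the kind of energy changes; level and medium stay B3LYP-D3(BJ)/def2-SVP and the gas phase; in the zero-point-corrected energy each molecule's electronic energy is raised by the zero-point energy of its harmonic vibrations.

The reaction energies in electronic energy are 7.9 kcal/mol (the trimethylsilyl member) and 1.1 kcal/mol (the trimethylsiloxy member); the difference comes to 6.8 kcal/mol, and the lower value belongs to the trimethylsiloxy member.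

For the reaction energy in the zero-point-corrected energy the calculation returns 7.5 kcal/mol for the trimethylsilyl member and 0.8 kcal/mol for the trimethylsiloxy member: a difference of 6.7 kcal/mol, and the trimethylsiloxy member lies lower.

Subtracting the trimethylsilyl member's reaction energy from the trimethylsiloxy member's gives the energy of a formal exchange: the trimethylsiloxy member's reaction forwards, the trimethylsilyl member's backwards.

From electronic energy to the zero-point-corrected energy, -0.4 kcal/mol is the shift of the trimethylsilyl member's reaction energy and -0.3 kcal/mol that of the trimethylsiloxy member's; the difference between the two changes by 0.1 kcal/mol, from -6.8 kcal/mol to -6.7 kcal/mol.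

For 294 pairs from 224 reactions of the class, this change of the kind of energy shifts a reaction energy by 0.3 kcal/mol and the difference within a pair by 0.1 kcal/mol, median sizes; in eight pairs out of ten the difference changes by at most 0.3 kcal/mol; 76 pairs can be ranked in electronic energy, and in the zero-point-corrected energy the ranking is unchanged in 69, reversed in none and lost, as too close, in 7; this pair is part of that count.

Given a further pair from this class, carry the difference in electronic energy over unchanged; eight times out of ten the difference in the zero-point-corrected energy lies within 0.3 kcal/mol of that; of the 76 ranked pairs the ranking survives in 69; for a single reaction energy the median shift is 0.3 kcal/mol, two times the difference's 0.1 kcal/mol or more; the accuracy of the harmonic treatment is not what these counts test.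

Held against that rule, this pair's difference changes by 0.1 kcal/mol, within the rule's 0.3 kcal/mol; in electronic energy as in the zero-point-corrected energy, the lower reaction energy belongs to the trimethylsiloxy member.

How often such an estimate holds was counted on some computed cases of the class; for further cases it may hold less often.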